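I start with what is drawn. One partner is `C#C`, a bare alkyne with a hydrogen on each carbon, labelled `[CH:3]#[CH:4]`. The other is `[H]/N=C/[N:9](N)[OH:8]`. Its nitrogen N9 carries three groups: an amino group, the carbon of an imine unit, and the hydroxyl oxygen O8. O8 carries H8. Nothing else sits on the alkyne carbons C3 and C4.

Now the product, `[H]/N=C/[N+:9](N)([CH:4]=[CH2:3])[O-:8]`. N9 has four neighbours there and a formal positive charge. O8 has given up its hydrogen and bears the formal negative charge. C4 is attached to N9, and the former H8 sits on C3. So I can write down the changes. N9-C4 forms. H8-C3 forms. O8-H8 breaks. The triple bond C4-C3 drops to a double bond. The atoms N9, C4, C3, H8 and O8 are the ones that matter.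

What would one expect from the structures alone? The forecaster reasoned that the alkyne has no group to steady negative charge growing on C3. It reasoned that the attack of the nitrogen on the alkyne carbon should therefore be the hard part. The hydrogen was expected to move only once the bond from nitrogen to carbon was largely made, so the forecaster pictured a path in two stages over a single saddle point. Within the hydrogen transfer, the forecaster thought that the bond to oxygen would start to lengthen before the bond to carbon was established. The forecaster concluded that the transition state should be late. It also expected a costly addition for a neutral nucleophile on a plain alkyne.

Now I walk the path. I fix my conventions: the level is B3LYP-D3(BJ)/def2-SVP in the gas phase and the energies are given in electronic energy, unless something else is named; a barrier is counted from the complex of the two partners. Also, by bond order is meant the Wiberg bond order in the IAO basis, by charge the IAO charge.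

I begin at the reactant end and look at where H8 and C4 stand relative to their new partners. 2% into the stretch of the path in which the bonds change, the electronic energy at B3LYP-D3(BJ)/def2-SVP in the gas phase stands at 6.1 kcal/mol above the complex of the two partners; N9-C4 is 2.46 Å long (bond order 0.06), H8-C3 is 1.93 Å long (0.06), O8-H8 is 0.98 Å long (0.79).

Next I go to the middle of the stretch and look at the same three bonds again. 50% into that stretch the energy stands at 18.5 kcal/mol; N9-C4 is 2.00 Å long (bond order 0.34), H8-C3 is 1.52 Å long (0.30), O8-H8 is 1.11 Å long (0.57).

How high is the top? The path's own summit gives a barrier of 18.9 kcal/mol in electronic energy above the complex of the two partners at B3LYP-D3(BJ)/def2-SVP in the gas phase. On the same geometries the second method gives a barrier of 24.3 kcal/mol in electronic energy above the complex of the two partners at ωB97M-V/def2-TZVP//B3LYP-D3(BJ)/def2-SVP in the gas phase. On the height, the blind forecast of 32.0 kcal/mol for the barrier in electronic energy above the complex of the two partners at B3LYP-D3(BJ)/def2-SVP in the gas phase came out 13.1 kcal/mol too high.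

Where does the saddle point lie? The blind forecast that the transition state would be late does not hold: judged by how far the bond changes have come, the transition state is central.

Then the shape of the path. Here the forecast that the path would run in two stages does not hold: the path runs in one stage.

That leaves the two bonds to H8. The forecast that O8-H8 would change before H8-C3 along the path stays open: the calculation does not settle it.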